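How far along its path does the saddle point lie in `C[c:3]1[n:5][n:11][cH:10][n:7][n:1]1.CC/[CH:2]=[CH:8]/C=O>>CC[C@H:2]1[C@H:10]2[N:11]=[N:5][C@:3](C)([N:1]=[N:7]2)[C@@H:8]1C=O`, and which bonds have to be made and broken to get there?

Two bonds have to be made, C3-C8 and C10-C2, and each joins a carbon of one molecule to a carbon of the other. No bond breaks outright; what gives way is bond order inside the two molecules. Take the left side of the arrow. One molecule is a six-membered ring of four nitrogen atoms and two carbon atoms, running C3, N5, N11, C10, N7, N1 and back to C3, with C3 and C10 opposite each other. The other is an open chain of five carbons that ends in an aldehyde group and has a double bond between C2 and C8. The step drawn here, read from left to right, is a Diels-Alder reaction of an azine with an alkene.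

The ring is the azine, and the chain is the alkene. Now look at what each reacting atom carries. C3 bears a methyl group, and its ring neighbours are N1 and N5. C10 bears a hydrogen, and its ring neighbours are N7 and N11. C2 bears an ethyl group and a hydrogen. C8 bears a hydrogen and the aldehyde group, whose carbon is bonded directly to C8. The double bond is drawn with the ethyl and aldehyde groups on opposite sides of it. The pairing as drawn puts the methyl-bearing C3 onto the aldehyde-bearing C8, and the hydrogen-bearing C10 onto the ethyl-bearing C2.

Now follow the electrons' bookkeeping bond by bond. In the same step C3-C8 and C10-C2 form, and C8-C2 drops to a single bond. Around the ring, each of C3-N1, C3-N5, N7-C10 and N11-C10 drops to a single bond. N1-N7 rises to a double bond, and so does N5-N11.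

Read the right side of the arrow with that in mind. C3 and C10 are now bridgeheads, joined by three bridges of two atoms each: N5 and N11 with a nitrogen-nitrogen double bond, N1 and N7 with another, and C8 and C2 with a single bond. Each pair of bridges closes a six-membered ring, so the product has three such rings. C3 is bonded to its methyl group, N1, N5 and C8, and C10 to its hydrogen, N7, N11 and C2. The product holds every atom of both molecules.

Energies are electronic, at B3LYP-D3(BJ)/def2-SVP in the gas phase, counted from the complex of the two partners; how far a bond has come means the share made of its change in Wiberg bond order between the path's two ends. 19.5 kcal/mol up to the saddle point, -8.1 kcal/mol from end to end of the path. At the saddle point C3-C8 measures 2.21 Å (bond order 0.33) and C10-C2 measures 2.03 Å (bond order 0.43). There the two forming bonds have come 42% of their way on the mean; in its class, 210 steps computed alike, the median is 42% and eight of ten lie between 39% and 44%: this step lies inside that span. Of these steps the half with a reaction energy of -7.0 kcal/mol or under has its saddle points at a median of 41%, the other half at 43%: in this class the bonds have come less far at the saddle points of the more downhill steps; this step is of the more downhill half. Its class beside two others computed alike, in the order of their median reaction energies; each gives that median and the median of how far the bonds have come at the saddle points: 405 steps of the kind a 1,3-dipolar cycloaddition of a sulfine (a thiocarbonyl oxide) to an alkyne: -57.5 kcal/mol, 30%; 251 steps of the kind a [2+2] cycloaddition of two ketenes to a 4-alkylidene beta-lactone (the diketene type): -30.8 kcal/mol, 33%; this step's own class, 210 steps: -7.0 kcal/mol, 42%. Eight of ten or more of the steps of this step's class keep within 3 points of its median; allow for as much on a next step of the class; less far the more downhill that next step is. For steps of this kind the more reliable ωB97M-V/def2-TZVP puts the reaction energy about 6 kcal/mol lower than B3LYP-D3(BJ)/def2-SVP does, which would make it about -14 kcal/mol for this step. At ωB97M-V/def2-TZVP the median reaction energy for this step's class would be about -13 kcal/mol in place of -7.0 kcal/mol. At ωB97M-V/def2-TZVP the median reaction energy for the 1,3-dipolar cycloaddition of a sulfine to an alkyne would be about -50 kcal/mol in place of -57.5 kcal/mol.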